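`CC(=O)c1ccc([C:7](=[O:9])[SiH3:4])cc1`

Si4-O9 has to be made and Si4-C7 has to be broken, and you can read both off the reaction as drawn: `CC(=O)c1ccc([C:7](=[O:9])[SiH3:4])cc1>>CC(=O)c1ccc([C:7][O:9][SiH3:4])cc1`. The step drawn here, read from left to right, is a 1,2-shift of silicon from carbon to oxygen in an acylsilane. What are you looking at on the left? A benzene ring of six carbons with two substituents, set para to each other. One is an acetyl group, a carbonyl carbon carrying a methyl group. The other is the acylsilane group, and that is where you should keep your eyes. Its carbon, C7, has three partners as drawn: a ring carbon, O9 through a double bond, and Si4 through a single bond. Si4 bears three hydrogens, and C7 is its one link to the rest of the molecule. O9 has C7 as its one neighbour. Which atoms take part, then? Three of them: C7, O9 and Si4. The acetyl group with its carbonyl, the ring, and the three hydrogens on silicon are the same on both sides of the arrow. C7-O9 drops to a single bond, Si4-C7 breaks, and Si4-O9 forms. What is new on the right? C7 is now a carbene carbon as drawn, bearing two bonds, one to the ring carbon and one to O9, and O9 now bears silicon as its second partner. Both barriers are electronic energies in the gas phase, counted from the reactant at its lowest located minimum, on geometries from B3LYP-D3(BJ)/def2-SVP. The barrier of this step: 35.7 kcal/mol at B3LYP-D3(BJ)/def2-SVP; 32.1 kcal/mol at B3LYP-D3(BJ)/def2-TZVP; the move, -3.6 kcal/mol. Among the 43 steps of its class computed alike the median move is -3.6 kcal/mol; between -3.9 kcal/mol and -3.2 kcal/mol lie eight of ten: this step lies inside that span. Add the class's median to a barrier at B3LYP-D3(BJ)/def2-SVP: in eight of ten or more of these steps the sum lay within 0.4 kcal/mol of the barrier at B3LYP-D3(BJ)/def2-TZVP; on a next step of the class allow for as much. For this step the sum is 32.1 kcal/mol and the barrier at B3LYP-D3(BJ)/def2-TZVP 32.1 kcal/mol: 0.0 kcal/mol apart, within the allowance; without the median added the miss is 3.6 kcal/mol; this step is one of the 43 steps counted.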